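`C=[N:6][CH3:8].C[C:1](C)=[CH:3]O`

We have two small molecules on the board. N6 carries the methyl group C8 and, through its double bond, a methylene end. In the other molecule C1 carries two methyl groups, C3 carries a hydroxyl group and a hydrogen, and C1 and C3 share a double bond. Here is the step as drawn: `C=[N:6][CH3:8].C[C:1](C)=[CH:3]O>>C=[N:6][C@@H:3](O)[C:1](C)(C)[CH3:8]`. Reading the drawing, C8-C1 forms, N6-C3 forms, C8-N6 breaks and C1-C3 drops to a single bond. So two bonds form and one breaks, and the reacting atoms form a ring of four atoms at the transition state. On the product side C3 carries N6, and C1 carries three methyl groups.

From the structures one would expect the methyl group to be the hard part. The forecaster reasoned that C8 would have to pass between N6 and C1 with no orbital help from the imine pi system. It thought that no charged partner would be there to stabilise that passage. The forecaster expected the departing nitrogen to be poorly stabilised. It concluded that the methyl transfer would set the height of the barrier. The forecaster expected C8-N6 to lengthen first and C8-C1 to form as the transfer completes. It expected N6-C3 to close only after the transition state. That would give a path in two stages through a single transition state. The forecaster expected that transition state to be central, since the methyl group would be shared between its old and new partners there.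

Now we turn to the calculation. For the energies, barriers are counted from the complex of the two partners; unless something else is named they are given in electronic energy, in the gas phase, at B3LYP-D3(BJ)/def2-SVP. For the bonds, the bond orders are of Wiberg's kind, in the IAO basis.

We put a finger on N6 and C3: at 24% of the stretch of the path in which the bonds change the electronic energy at B3LYP-D3(BJ)/def2-SVP in the gas phase is 35.8 kcal/mol above the complex of the two partners, with C8-C1 at 2.72 Å (bond order 0.01), N6-C3 at 1.73 Å (0.55), C8-N6 at 1.46 Å (1.00).

Where does the transition state lie? The transition state lies at 66% of the stretch of the path in which the bonds change. The blind forecast that the transition state would be central holds: judged by how far the bond changes have come at the transition state, 58% on average (under 40% early, over 60% late), the transition state is central; the per cent of the stretch says where it lies on the way, which is another measure.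

How high is the saddle point? We have a barrier of 76.7 kcal/mol in electronic energy above the complex of the two partners at ωB97M-V/def2-TZVP//B3LYP-D3(BJ)/def2-SVP in the gas phase. The path itself carries a barrier of 70.9 kcal/mol in electronic energy above the complex of the two partners at B3LYP-D3(BJ)/def2-SVP in the gas phase. As to that height, the blind forecast of 58.0 kcal/mol for the barrier in electronic energy above the complex of the two partners at B3LYP-D3(BJ)/def2-SVP in the gas phase was 12.9 kcal/mol too low.

Do the bonds change together or one after the other? Along the path C8-C1 lags behind N6-C3, and along the path C8-N6 lags behind N6-C3. The forecast that N6-C3 would close only after the transition state does not hold: that bond leads, and is well under way before the saddle point. The blind forecast that the path would run in two stages does not hold: the path has a single stage. On the bonds at C8, the forecast that C8-N6 would change before C8-C1 along the path stays open: the calculation does not settle it.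

Now we look at C8 and C1: at 99% of the stretch of the path in which the bonds change the electronic energy at B3LYP-D3(BJ)/def2-SVP in the gas phase is 28.2 kcal/mol above the complex of the two partners, with C8-C1 at 1.91 Å (bond order 0.90), N6-C3 at 1.45 Å (0.97), C8-N6 at 2.29 Å (0.04).

The point at 99% of that stretch is not the path's end: its energy stands 51.6 kcal/mol above the minimum at the product end of the path. The calculation finds a reaction energy of -23.4 kcal/mol in electronic energy between the minima at the two ends of the path at B3LYP-D3(BJ)/def2-SVP in the gas phase.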